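Two bonds are at stake in `CCC(=O)/[CH:8]=[CH:2]/[CH2:7][O:3][C:6](SC)=[S:5]>>CCC(=O)[C@@H:8]([CH:2]=[CH2:7])[S:5][C:6](SC)=[O:3]`: S5-C8 forms and O3-C7 breaks. As drawn, from left to right, this step is a [3,3] rearrangement of an O-allylic thiono compound to the S-allylic thiolo compound, drawn as one step. The drawing also relocates the double bonds: C6-O3 rises to a double bond, S5-C6 drops to a single bond, C7-C2 rises to a double bond and C2-C8 drops to a single bond. The ketone group sits on C8, the alkene carbon that receives the sulfur, while C7 is a methylene carbon bonded to O3. Besides S5 and O3, C6 also carries a methylthio group. Which of the two bonds moves first along the path, how far has each come at the saddle point, and which way does charge shift on the atoms involved?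

At the transition state, the reacting atoms form a ring of six atoms with a boat shape. This optimised structure has a single imaginary frequency of 332i cm-1 and lengths of 2.65 Å for S5-C8 and 1.96 Å for O3-C7 at the transition state. The reference values at the two ends are O3-C7 at 1.44 Å at the reactant end of the path and S5-C8 at 1.90 Å at the product end of the path. In what follows, the bond orders are of Wiberg's kind, in the IAO basis and the charges are IAO charges, at B3LYP-D3(BJ)/def2-SVP. The saddle point shows an S5-C8 bond order of 0.25 at the transition state and an O3-C7 bond order of 0.38. In terms of progress, S5-C8 has covered 27% of the way to its product bond order, while O3-C7 has covered 57% of the way to its product bond order. Along the path S5-C8 lags behind O3-C7. Turning to the motion at the saddle point, O3-C7 makes up 80% of the stretching of the two forming and breaking bonds in the imaginary mode. The two forming and breaking bonds have made 42% of their change in bond order on average at the transition state, and the transition state is central. The path has a single stage.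

What happens to the charge on the oxygen and on the carbon receiving sulfur? The calculation pairs O3 with a charge of -0.29 e at the reactant end of the path with O3 with a charge of -0.39 e at the transition state. For the receiving carbon, it pairs C8 with a charge of -0.18 e at the reactant end of the path with C8 with a charge of -0.11 e at the transition state.

How high is the pass, and where does the step end? Here, energies are given in free energy (low modes after Grimme, 1 atm) at ωB97M-V/def2-TZVP//B3LYP-D3(BJ)/def2-SVP in the gas phase and a barrier is counted from the minimum at the reactant end of the path, unless something else is named. The step has a 30.7 kcal/mol barrier above the minimum at the reactant end of the path, in free energy (low modes after Grimme, 1 atm) at ωB97M-V/def2-TZVP//B3LYP-D3(BJ)/def2-SVP in the gas phase. Does a surrounding continuum move the barrier? Going from the gas phase to the SMD (solvation model based on density) continuum model of acetonitrile at B3LYP-D3(BJ)/def2-SVP, in electronic energy, moves the barrier, counted from the reactant at its lowest located minimum, by 0.6 kcal/mol: the two values count as about the same. The step closes with a reaction energy of 0.2 kcal/mol between the minima at the two ends of the path, in free energy (low modes after Grimme, 1 atm) at ωB97M-V/def2-TZVP//B3LYP-D3(BJ)/def2-SVP in the gas phase.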